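`C[C:2](C(F)(F)F)=[CH2:3].Fc1cc(F)cc([C:5](=[O:9])[O:1][OH:8])c1>>C[C@:2]1(C(F)(F)F)[CH2:3][O:8]1.Fc1cc(F)cc([C:5]([OH:9])=[O:1])c1`

`C[C:2](C)=[CH2:3].Fc1cc(F)cc([C:5](=[O:9])[O:1][OH:8])c1>>C[C:2]1(C)[CH2:3][O:8]1.Fc1cc(F)cc([C:5]([OH:9])=[O:1])c1`

The pair shown is made of two reactions of a single class: each time, from left to right as drawn, an epoxidation of an alkene by a peracid (the Prilezhaev reaction).

Both reactions have the same peracid on the left-hand side, a benzene ring with two fluorine substituents that carries the peroxy acid group, and both have the corresponding carboxylic acid on the right-hand side. Beside the peracid stands an alkene with a methylene end, C3, double-bonded to C2. Beside the carboxylic acid stands an epoxide, a three-membered ring of C2, C3 and O8.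

The bond changes are the same in the two members. The right-hand side has C3-O8 and C2-O8, the two ring bonds to the oxygen, and it has H8-O9, the oxygen-hydrogen bond of the carboxylic acid. O8-O1 and O8-H8, both present on the left-hand side, are gone. C3-C2 drops to a single bond, and so does C5-O9, while O1-C5 rises to a double bond.

The one changed group stands on C2: a trifluoromethyl group in the trifluoromethyl member, a methyl group in the methyl member. C2 is an atom whose bonds change, and the group sits directly on it on each side. On the left-hand side that atom is the substituted alkene carbon; on the right-hand side it is the ring carbon bonded to O8. The group itself has no bond to C3 or O8.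

Gas phase and electronic energy are common to the four reaction energies; one definition serves both members: right-hand side less left-hand side, taken between the separate, relaxed molecules of the two sides; structures are not part of the comparison: reactants and products are those optimised at B3LYP-D3(BJ)/def2-SVP for both levels; lower means more negative or less positive, and a lower member is named only where the two differ by more than 1.0 kcal/mol.

The reaction energies at B3LYP-D3(BJ)/def2-SVP are -49.3 kcal/mol (the trifluoromethyl member) and -50.5 kcal/mol (the methyl member); the difference comes to 1.2 kcal/mol, and the lower value belongs to the methyl member.

At B3LYP-D3(BJ)/def2-TZVP the reaction energy of the trifluoromethyl member is -46.1 kcal/mol and that of the methyl member -47.8 kcal/mol: the methyl member is lower in reaction energy by 1.7 kcal/mol.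

On paper, the methyl member's reaction forwards and the trifluoromethyl member's backwards add up to an exchange, whose energy is the methyl member's reaction energy less the trifluoromethyl member's.

Putting B3LYP-D3(BJ)/def2-TZVP in place of B3LYP-D3(BJ)/def2-SVP shifts the trifluoromethyl member's reaction energy by +3.2 kcal/mol and the methyl member's by +2.7 kcal/mol; the difference was -1.2 kcal/mol and becomes -1.7 kcal/mol: a change of 0.5 kcal/mol.

Within the class (756 counted pairs from 492 reactions), a pair's difference changes by a median of 0.2 kcal/mol, against 2.8 kcal/mol for a reaction energy alone, both as sizes; in eight pairs out of ten the change is 0.5 kcal/mol or less; a lower member can be named at B3LYP-D3(BJ)/def2-SVP in 418 pairs: at B3LYP-D3(BJ)/def2-TZVP the same member is lower in 401, the other in none, and the call is too close in 17; this pair is one of the pairs counted for the class.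

Looking ahead to the next pair of this class, the difference at B3LYP-D3(BJ)/def2-TZVP can be put equal to the one at B3LYP-D3(BJ)/def2-SVP, a rule that is off by 0.5 kcal/mol or less eight times out of ten; in 401 of the 418 ranked pairs the lower member stays the same; one reaction energy alone shifts by 2.8 kcal/mol in the median, at least double the 0.2 kcal/mol of a difference; whether either level is right in itself, these counts do not say.

The rule, applied to this pair, misses by 0.5 kcal/mol, within the 0.5 kcal/mol allowed; and the methyl member keeps the lower reaction energy from B3LYP-D3(BJ)/def2-SVP to B3LYP-D3(BJ)/def2-TZVP.

How often such an estimate holds was counted on some computed cases of the class; for further cases it may hold less often.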